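At the reactant end of the path the molecule is the open chain `C[C:4](N[NH:9][C:7](=O)O)=[O:8]`. A methyl group sits on the carbonyl carbon C4, whose oxygen is O8. C4 carries a nitrogen, that nitrogen is bonded to N9, and N9 in turn holds the carboxyl carbon C7. The product is `C[C:4]1([O:8][C:7](=O)O)N[NH:9]1`. Here C4 has become a member of a three-membered ring with the two nitrogens, and the carboxyl group has moved from nitrogen to oxygen.

Reading the two structures against each other fixes the bookkeeping. N9-C4 forms and closes the small ring. C7-O8 forms and attaches the carboxyl carbon to the former carbonyl oxygen. N9-C7 breaks. C4-O8 drops to a single bond. The four reacting atoms N9, C4, O8 and C7 make up a ring of four atoms at the transition state.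

Several things remain open. How high does the path run? Where along it does the transition state lie? At the transition state, how far has each of the three bonds come relative to the others? Does the path contain one stage or several?

Two conventions come in at this point. In the discussion below, by bond order is meant the Wiberg bond order in the IAO basis. For the energies, what follows is electronic energy at B3LYP-D3(BJ)/def2-SVP in the gas phase wherever nothing else is named, with each barrier counted from the minimum at the reactant end of the path.

The place to begin is the start of the stretch, with attention to the two contacts that are to become bonds and to the nitrogen-carbon bond that still holds the carboxyl group. In the computed path, 1% into the stretch of the path in which the bonds change, the electronic energy at B3LYP-D3(BJ)/def2-SVP in the gas phase stands at 29.3 kcal/mol above the minimum at the reactant end of the path; N9-C4 is 2.23 Å long (bond order 0.03), C7-O8 is 2.95 Å long (0.01), N9-C7 is 1.44 Å long (0.97).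

The next matter is the top of the profile. According to the calculation, the transition state comes at 62% of the stretch of the path in which the bonds change. The saddle point corresponds to a barrier of 77.5 kcal/mol in electronic energy above the minimum at the reactant end of the path at B3LYP-D3(BJ)/def2-SVP in the gas phase. A single-point evaluation on the same geometries yields a barrier of 71.5 kcal/mol in electronic energy above the minimum at the reactant end of the path at ωB97M-V/def2-TZVP//B3LYP-D3(BJ)/def2-SVP in the gas phase.

How do the three bonds compare at that saddle point? For the two new bonds, at the transition state, N9-C4 is further along than C7-O8. For the two bonds at N9, at the transition state, N9-C7 is less advanced than N9-C4. For the two bonds at the migrating carbon, at the transition state, C7-O8 and N9-C7 are about equally far along. As to the overall character, judged by how far the bond changes have come, the transition state is central. On the question of stages, the path has a single stage.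

What is left is the far side of the summit. The quantities to inspect there are the same three distances, now with the ring bond and the carbon-oxygen bond set against the departing nitrogen-carbon contact. On this side, 75% into the stretch of the path in which the bonds change, the electronic energy at B3LYP-D3(BJ)/def2-SVP in the gas phase stands at 70.4 kcal/mol above the minimum at the reactant end of the path; N9-C4 is 1.44 Å long (bond order 0.91), C7-O8 is 1.52 Å long (0.76), N9-C7 is 1.86 Å long (0.34).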